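`COC(=O)C[N+:3](=[CH2:4])[O-:2].FC(F)[C:8]#[CH:5]>>COC(=O)C[N:3]1[CH2:4][C:8](C(F)F)=[CH:5][O:2]1`

`CC[N+:3](=[CH2:4])[O-:2].FC(F)[C:8]#[CH:5]>>CC[N:3]1[CH2:4][C:8](C(F)F)=[CH:5][O:2]1`

The two reactions drawn here belong to one class: read from left to right, each is a 1,3-dipolar cycloaddition of a nitrone to an alkyne.

In the (methoxycarbonyl)methyl member and the ethyl member alike, the alkyne partner is the same molecule: a three-carbon chain whose terminal carbon C5 bears a hydrogen and is triply bonded to C8, and C8 carries a difluoromethyl group. The nitrone core is also shared: N3 bears a formal positive charge, is doubly bonded to the methylene end C4 and singly bonded to O2, which bears a formal negative charge. Across the two partners, two bonds form, C4-C8 and O2-C5. No bond breaks outright in the drawing: C4-N3 drops to a single bond, and C8-C5 goes from triple to double. The one group that differs stands on N3, an atom that forms no new bond itself and lies next to both C4 and O2, each of which does. In the (methoxycarbonyl)methyl member it is a methylene carbon carrying a methoxycarbonyl group; in the ethyl member it is a methylene carbon carrying a methyl group. Each product is a neutral five-membered ring of N3, C4, C8, C5 and O2, with the varied group on N3 and the difluoromethyl group on C8.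

At 1.0 kcal/mol or less a gap counts as too close to call; both members' barriers are counted from the separated molecules; each structure is optimised at B3LYP-D3(BJ)/def2-SVP, and the harmonic frequencies are computed on it at the same level; the numbers compared are barriers at B3LYP-D3(BJ)/def2-SVP in the gas phase; 298.15 K and 1 atm, ideal gas, are the conditions of the free energies; two freely moving molecules have become one body at the saddle point, which trades translation and rotation for vibration, and the free energy counts this trade where the electronic energy does not.

For the (methoxycarbonyl)methyl member the barrier in electronic energy is 2.4 kcal/mol, for the ethyl member it is 3.5 kcal/mol: the two lie 1.1 kcal/mol apart, and the (methoxycarbonyl)methyl member has the lower barrier.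

In free energy one finds a barrier of 15.2 kcal/mol for the (methoxycarbonyl)methyl member and of 17.3 kcal/mol for the ethyl member, a gap of 2.1 kcal/mol with the (methoxycarbonyl)methyl member as the lower.

With the change of the kind of energy the (methoxycarbonyl)methyl member's barrier moves by +12.8 kcal/mol and the ethyl member's by +13.8 kcal/mol: the gap (the ethyl member's barrier less the (methoxycarbonyl)methyl member's) goes from +1.1 kcal/mol to +2.1 kcal/mol and so moves by 1.0 kcal/mol.

Taking the counted pairs of the class together, 332 pairs of 337 reactions, the sizes of the moves have these medians: 13.5 kcal/mol for a barrier, 0.4 kcal/mol for a gap; for eight of ten gaps the move is 0.9 kcal/mol or less; counted over the 222 pairs whose gap is called in electronic energy: the same order in free energy in 196, the other order in none, too close to call in 26; the count takes in this pair too.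

As for a further pair of this class, take the gap in electronic energy as the estimate of the gap in free energy, usually to within 0.9 kcal/mol; against a gap's 0.4 kcal/mol, a barrier's own median move is 13.5 kcal/mol: twice as much or more; none of these numbers says how accurate the harmonic treatment is.

Here the gap moves by 1.0 kcal/mol, which is beyond the allowance of 0.9 kcal/mol; the pair's order holds: the (methoxycarbonyl)methyl member has the lower barrier in electronic energy and in free energy.

How often such an estimate holds was counted on some computed cases of the class; for further cases it may hold less often.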